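`C[C@@:3]1(C(F)F)[CH:7]=[CH:2][O:8]1>>C/[C:3](C(F)F)=[CH:7]/[CH:2]=[O:8]`

`C[C@:3]1(c2ncco2)[CH:7]=[CH:2][O:8]1>>C/[C:3](c1ncco1)=[CH:7]/[CH:2]=[O:8]`

The pair shown is made of two reactions of a single class: from left to right as drawn, a four-electron ring opening of a 2H-oxete each time.

Common to the difluoromethyl member and the oxazol-2-yl member is a left-hand side built on a four-membered ring of C3, C7, C2 and O8, with a methyl group on C3 and a double bond between C7 and C2. On the right-hand side of each reaction the ring is gone, and an open chain runs from C3 through C7 and C2 to O8, the oxygen of an aldehyde. In both reactions O8-C3 breaks. C7-C3 rises to a double bond, O8-C2 rises to a double bond, and C2-C7 drops to a single bond.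

The one group that is changed stands on C3. In the difluoromethyl member it is a single carbon carrying two fluorine atoms and one hydrogen. In the oxazol-2-yl member it is a five-membered ring of three carbons, one nitrogen and one oxygen, bound through the carbon between nitrogen and oxygen. On the left-hand side this group sits on a ring atom bonded to O8 and C7. On the right-hand side it sits on the chain atom doubly bonded to C7. On both sides, then, it stands directly on an atom whose bonds change.

The four numbers rest on the structures optimised at B3LYP-D3(BJ)/def2-SVP; neither the kind of energy nor the medium changes: each number is an electronic reaction energy in the gas phase; right-hand side less left-hand side, taken between the reactant and the product, each at its lowest located minimum: that is either member's reaction energy; reaction energies are ranked with their signs, the more negative being the lower, and not ranked at 1.0 kcal/mol or less apart.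

The difluoromethyl member's reaction energy at B3LYP/def2-SVP amounts to -24.9 kcal/mol, the oxazol-2-yl member's to -31.3 kcal/mol; the two differ by 6.4 kcal/mol, with the oxazol-2-yl member the lower.

At B3LYP-D3(BJ)/def2-SVP the reaction energy of the difluoromethyl member is -24.9 kcal/mol and that of the oxazol-2-yl member -31.4 kcal/mol: a difference of 6.5 kcal/mol, and the oxazol-2-yl member lies lower.

Subtracting the difluoromethyl member's reaction energy from the oxazol-2-yl member's gives the energy of a formal exchange: the oxazol-2-yl member's reaction forwards, the difluoromethyl member's backwards.

Between B3LYP/def2-SVP and B3LYP-D3(BJ)/def2-SVP the shifts in reaction energy are 0.0 kcal/mol for the difluoromethyl member, -0.1 kcal/mol for the oxazol-2-yl member; that takes the difference from -6.4 kcal/mol to -6.5 kcal/mol: a change of 0.1 kcal/mol.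

From 264 reactions of this class 368 pairs were formed and counted: one reaction energy shifts by 0.6 kcal/mol and a pair's difference by 0.3 kcal/mol (median sizes); in eight pairs out of ten the difference changes by 0.6 kcal/mol at most; for the 310 pairs that can be ranked at B3LYP/def2-SVP, the ranking at B3LYP-D3(BJ)/def2-SVP is the same in 297, reversed in none and too close to call in 13; this pair was itself counted.

Given a further pair from this class, the difference at B3LYP/def2-SVP serves as the estimate at B3LYP-D3(BJ)/def2-SVP, to within 0.6 kcal/mol eight times out of ten; the ranking is kept in 297 of 310 ranked pairs; single reaction energies are shifted at least twice as much, 0.6 kcal/mol against 0.3 kcal/mol in the median; the 0.6 kcal/mol reflects how the differences scatter, not how accurate either level is.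

Carried over unchanged, this pair's difference would be off by 0.1 kcal/mol, within the 0.6 kcal/mol allowed; and the oxazol-2-yl member keeps the lower reaction energy from B3LYP/def2-SVP to B3LYP-D3(BJ)/def2-SVP.

How often such an estimate holds was counted on some computed cases of the class; for further cases it may hold less often.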